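Groups on the reacting atoms, straight off the drawing: `C[C@H:4]1[C:6](=O)[CH:9]=[C:7]1c1ccc(C(F)(F)F)cc1>>C/[CH:4]=[C:7](\c1ccc(C(F)(F)F)cc1)[CH:9]=[C:6]=O`. C4 carries a methyl group and one hydrogen, and it is the stereocentre of the reactant. Its ring neighbour C7 carries a phenyl ring with a trifluoromethyl group para to the point of attachment. C6, the other ring neighbour of C4, is the carbonyl carbon, with its oxygen on a double bond. C9 carries one hydrogen and links C6 to C7, with a double bond to C7. The reactant is a four-membered carbon ring, a cyclic enone.

One ring bond goes: C6-C4 breaks and the ring opens into a chain. No new sigma bond joins atoms that were apart. C7-C4 rises to a double bond, C9-C7 drops to a single bond, and C6-C9 rises to a double bond. The product is an open-chain ketene: C6 now bears only its oxygen and C9, with a double bond to each, and C4 is an alkene carbon with no stereocentre left. The new double bond at C4 has two different groups on each of its ends, and the drawing gives it one fixed arrangement.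

The numbers of 41 reactions of our own computing, each, as drawn, an electrocyclic ring opening of a cyclobutenone to a vinylketene, stand together on a card (a summary in numbers, counted over reactions of one class) of this reaction's class; all of them start from a 4-methylcyclobutenone with a group at position 3; the card takes, of each reaction, the path that forms the new stereogenic double bond in the (Z) form. The setting: electronic energy, ωB97M-V/def2-TZVP//B3LYP-D3(BJ)/def2-SVP, the gas phase; a barrier is measured from the minimum at the reactant end of the path. Eight of ten barriers of the card lie between 27.0 kcal/mol and 31.3 kcal/mol; the median is 27.9 kcal/mol. The card's test on itself: each member is left out in turn and given the median of the others; the mean absolute error is 1.0 kcal/mol, and 83% of the estimates lie within two kcal/mol. The other members' median gives this reaction 27.9 kcal/mol. This reaction's calculated barrier is 27.8 kcal/mol. This barrier lies inside the span in which eight of ten of the card's barriers lie. The estimate is 0.1 kcal/mol too high; this miss is smaller than the card's mean error, 1.0 kcal/mol. At the saddle point, for C6-C4 the card's middle eight tenths run from 2.08 Å to 2.12 Å, the card's estimate is 2.09 Å, the calculated length 2.09 Å.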